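`C/[N+:8]([CH2-:5])=[CH:6]\[C:9](C)=O.C[C:7]#[CH:4]>>C[N:8]1[CH2:5][C:7](C)=[CH:4][C@@H:6]1[C:9](C)=O`

`C[N+:8](=[CH2:6])[CH2-:5].C[C:7]#[CH:4]>>C[N:8]1[CH2:6][CH:4]=[C:7](C)[CH2:5]1`

The two reactions shown share their class: either one, taken from left to right as drawn, is a 1,3-dipolar cycloaddition of an azomethine ylide to an alkyne.

Both reactions share one left-hand partner, the alkyne `[CH:4]#[C:7]C`, with its terminal carbon C4 and its methyl-bearing carbon C7. They also share the core of the ylide: N8 carries a methyl group and is bonded to the methylene end C5 and doubly bonded to C6. The ylide of the acetyl member is `[CH2-:5]/[N+:8](C)=[CH:6]/[C:9](C)=O`; that of the hydrogen member is `[CH2:6]=[N+:8]([CH2-:5])C`. The right-hand side of each reaction is a single molecule with a five-membered ring of N8, C5, C7, C4 and C6: `C[C:9](=O)[C@H:6]1[CH:4]=[C:7](C)[CH2:5][N:8]1C` for the acetyl member and `C[C:7]1=[CH:4][CH2:6][N:8](C)[CH2:5]1` for the hydrogen member. Two bonds stand on the right-hand side that are absent from the left-hand side, C6-C4 and C5-C7. No connection between atoms is gone: C4-C7, triple on the left-hand side, is double on the right-hand side, and C6-N8, double on the left-hand side, is single on the right-hand side. The formal charges on N8 and C5 are absent from the right-hand side. The one group that is changed is the substituent on C6: an acetyl group, joined through its carbonyl carbon C9, in the acetyl member, and a hydrogen atom in the hydrogen member. On each side of each reaction, this group sits directly on C6, one of the atoms whose bonds change.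

Neither the kind of energy nor the level changes: each number is an electronic reaction energy at B3LYP-D3(BJ)/def2-SVP; lower means further towards the negative; at 1.0 kcal/mol or less apart, two reaction energies are too close to call; structures are not part of the comparison: reactants and products are the gas-phase ones in both media; a reaction energy is, for both members, the difference between the separate, relaxed molecules of the two sides, left-hand side subtracted from right-hand side.

In the gas phase the reaction energy of the acetyl member is -70.0 kcal/mol and that of the hydrogen member -84.8 kcal/mol; the hydrogen member's reaction energy is the lower of the two, by 14.8 kcal/mol.

In a conductor-like polarizable continuum model of toluene, -67.3 kcal/mol is computed as the reaction energy of the acetyl member, -82.5 kcal/mol as that of the hydrogen member, so that the hydrogen member lies 15.2 kcal/mol lower.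

Subtracting the acetyl member's reaction energy from the hydrogen member's gives the energy of a formal exchange: the hydrogen member's reaction forwards, the acetyl member's backwards.

Putting the conductor-like model of toluene in place of the gas phase shifts the acetyl member's reaction energy by +2.7 kcal/mol and the hydrogen member's by +2.3 kcal/mol; with its sign, the difference is -14.8 kcal/mol before and -15.2 kcal/mol after the change, 0.4 kcal/mol apart.

The count for this class covers 545 pairs built from 374 reactions: a reaction energy shifts by 2.3 kcal/mol in the median, a difference by 0.4 kcal/mol (sizes only); eight in ten differences change by 0.8 kcal/mol at most; a lower member is named in the gas phase in 468 pairs; in the conductor-like model of toluene that member stays lower in 462, gives way in none, and the call is too close in 6; this pair is part of that count.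

Looking ahead to the next pair of this class, take the difference in the conductor-like model of toluene to be its value in the gas phase: within 0.8 kcal/mol of that value eight times out of ten; in 462 of the 468 ranked pairs the lower member stays the same; single reaction energies are shifted at least twice as much, 2.3 kcal/mol against 0.4 kcal/mol in the median; what is measured is the change of medium, not the error of the continuum model.

For this pair the rule is off by 0.4 kcal/mol, a miss within the 0.8 kcal/mol that covers eight pairs in ten; the ranking is the same both times: the hydrogen member lies lower in the gas phase and in the conductor-like model of toluene.

How often such an estimate holds was counted on some computed cases of the class; for further cases it may hold less often.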